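`C[n:8]1[n:6][n:5][c:2](-c2ccccc2OC(F)(F)F)[n:7]1`

C2-N5 and N8-N6 are the labels to hold on to as you read this reaction: `C[n:8]1[n:6][n:5][c:2](-c2ccccc2OC(F)(F)F)[n:7]1>>C[N-:8][N+:7]#[C:2]c1ccccc1OC(F)(F)F.[N:6]#[N:5]`. As drawn, from left to right, this step is a loss of dinitrogen from a 2,5-disubstituted tetrazole to a nitrile imine. What do you have on the left? One molecule, built on a five-membered ring of four nitrogens and one carbon, which you read round as N8, N6, N5, C2, N7 and back to N8. What sits on that ring? N8 bears a methyl group. C2 bears a benzene ring, and on that benzene ring the carbon next to the point of attachment carries a trifluoromethoxy group. N6, N5 and N7 bear nothing beyond their ring neighbours, and no atom of this molecule is drawn with a formal charge.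

Now, which bonds are made and which are broken? C2-N5 breaks, and N8-N6 breaks. Is any bond made between atoms that were apart? None is: every bond on the right joins two atoms that are already neighbours on the left. Two cuts in one ring give two fragments, and one molecule becomes two.

How are the five ring atoms shared out? N6 and N5, neighbours in the ring, leave as dinitrogen, and N6-N5 is a triple bond there. C2, N7 and N8 remain as an open chain in which C2-N7 is drawn as a triple bond, N7 carries a formal positive charge and N8 a formal negative charge, so the chain is neutral overall. And the rest of the molecule? The methyl group, the benzene ring and the trifluoromethoxy group are drawn the same on both sides.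

In this class one molecule passes through the saddle point; level, geometries and harmonic frequencies: B3LYP-D3(BJ)/def2-SVP; an ideal gas, 298.15 K, 1 atm; barriers count from the reactant at its lowest located minimum. Added here are the changes in zero-point energy and thermal enthalpy and the entropy term, which is minus the temperature times the change in entropy. This reaction's barrier: 42.9 kcal/mol in electronic energy, 37.9 kcal/mol in free energy; the correction is -5.0 kcal/mol. By itself the entropy term is -1.9 kcal/mol: on one molecule's way to the saddle point, translation and nearly all rotation stay as they were. 197 reactions counted for the class: a median correction of -4.7 kcal/mol, four in five between -5.0 kcal/mol and -4.1 kcal/mol; here it lies at the lower end of that range. For a further reaction of the class: its electronic barrier less 4.7 kcal/mol, margin 0.6 kcal/mol: enough in at least four of five counted reactions. For this reaction the median correction gives 38.2 kcal/mol, the computed barrier 37.9 kcal/mol: a gap of 0.3 kcal/mol, inside the margin.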